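Bonds to make and break, read straight off `C[N+:3](=[CH2:5])[N-:4]C(=O)c1ccccc1.CO[C:7]#[CH:8]>>CO[C:7]1=[CH:8][N:4](C(=O)c2ccccc2)[N:3](C)[CH2:5]1`: C5-C7 forms and N4-C8 forms. Nothing is drawn as snapping in two, yet C5-N3 drops to a single bond, and C7-C8, drawn triple on the left, is drawn double on the right. As drawn, from left to right, this step is a 1,3-dipolar cycloaddition of an azomethine imine to an alkyne.

Let us walk round the atoms. In the first molecule on the board, N3 carries a methyl group and a formal plus charge, C5 is the methylene end, and N4 carries a formal minus charge and the benzoyl group. In the alkyne, C7 carries the methoxy group and C8 carries a hydrogen. So the methylene carbon ends up on the carbon bearing oxygen, and the nitrogen bearing the benzoyl group ends up on the terminal carbon. The product has a five-membered ring of C5, N3, N4, C8 and C7.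

Between these two ends we want a saddle point. It and the minima on both sides are optimised at B3LYP-D3(BJ)/def2-SVP in gas phase, and every other level here is a single point on those structures. How high does the saddle point stand? How much does that number differ when we keep the structures and change the level? And how much energy lies between the two sides of the reaction? Here the level is B3LYP-D3(BJ)/def2-SVP in the gas phase, energies are told in electronic energy and a barrier is measured from the separated molecules, save where something else is named.

We begin with the differences, taking the two single-point levels in turn, with the geometries untouched. Going from B3LYP-D3(BJ)/def2-SVP to M06-2X/6-311+G(d,p)//B3LYP-D3(BJ)/def2-SVP, in electronic energy in the gas phase, raises the barrier, counted from the separated molecules, by 3.6 kcal/mol. For the remaining level, going from B3LYP-D3(BJ)/def2-SVP to ωB97M-V/def2-TZVP//B3LYP-D3(BJ)/def2-SVP, in electronic energy in the gas phase, raises the barrier, counted from the separated molecules, by 4.6 kcal/mol.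

Now the barriers themselves, in the same order of levels, with the geometry's own level at the head. Level after level on the same structures (the saddle point and the minima on both sides, from B3LYP-D3(BJ)/def2-SVP), the barrier in electronic energy above the separated molecules in the gas phase reads 7.9 kcal/mol at B3LYP-D3(BJ)/def2-SVP, 11.5 kcal/mol at M06-2X/6-311+G(d,p) and 12.5 kcal/mol at ωB97M-V/def2-TZVP.

The two ends of the path remain, the product against the two starting molecules. The calculation has a reaction energy of -68.4 kcal/mol at B3LYP-D3(BJ)/def2-SVP in the gas phase, in electronic energy, between the separate, relaxed molecules of the two sides. Next comes a reaction energy of -65.6 kcal/mol at M06-2X/6-311+G(d,p)//B3LYP-D3(BJ)/def2-SVP in the gas phase, in electronic energy, between the separate, relaxed molecules of the two sides. Third in the list stands a reaction energy of -67.6 kcal/mol at ωB97M-V/def2-TZVP//B3LYP-D3(BJ)/def2-SVP in the gas phase, in electronic energy, between the separate, relaxed molecules of the two sides.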